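`CC(C)(C)[C@@H:1]1[O:5][C:9](=O)[C:3]1(C)C`

Which bonds have to be broken and made among C3-C9, C1-O5, C3-C1 and O5-C9 when `CC(C)(C)[C@@H:1]1[O:5][C:9](=O)[C:3]1(C)C>>CC(C)(C)[CH:1]=[C:3](C)C.O=[C:9]=[O:5]` is read from left to right, and how high is the barrier of this step? The step drawn here, read from left to right, is a loss of carbon dioxide from a beta-lactone ([2+2] cycloreversion to an alkene).

The reactant `CC(C)(C)[C@@H:1]1[O:5][C:9](=O)[C:3]1(C)C` holds a ring of four atoms: C1 is bonded to O5, O5 to C9, C9 to C3, and C3 back to C1. O5 is the ring oxygen and has no bond beyond those to C1 and C9. C9 is the carbonyl carbon of the ring: besides O5 and C3 it bears a doubly bonded oxygen, which has no label and stays on C9 in the drawn change. C1 is a stereocentre and bears one hydrogen and a tert-butyl group. C3 is a quaternary carbon: besides C1 and C9 it bears two methyl groups.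

All four ring bonds take part. Two of them break: C3-C9 and C1-O5. The other two stay between the same atoms: C3-C1 rises to a double bond, and O5-C9 rises to a double bond. As drawn, no new pair of atoms becomes bonded, and no hydrogen moves. The one ring molecule gives two molecules. New in the alkene `C[C:3](C)=[CH:1]C(C)(C)C` is the double bond between C1 and C3, with C1 bearing hydrogen and the tert-butyl group and C3 the two methyl groups; as drawn, C1 is no stereocentre there. New in `O=[C:9]=[O:5]` is the double bond from C9 to O5, beside the one C9 already had to its other oxygen.

Gas phase, electronic energies, barriers from the reactant at its lowest located minimum; the geometries come from B3LYP-D3(BJ)/def2-SVP. Between B3LYP/def2-SVP and B3LYP-D3(BJ)/def2-SVP this step's barrier moves by -0.9 kcal/mol: from 37.0 kcal/mol to 36.1 kcal/mol. Eight of ten of the 167 steps of its class computed alike show a move between -1.3 kcal/mol and -0.5 kcal/mol, with a median of -0.8 kcal/mol: this step lies inside that span. A next step of this class computed alike: its barrier at B3LYP/def2-SVP plus the class's median, give or take 0.5 kcal/mol, is what to expect at B3LYP-D3(BJ)/def2-SVP: it held in eight of ten or more of these steps. For this step too the sum came within the allowance: 36.2 kcal/mol, 0.1 kcal/mol from its barrier at B3LYP-D3(BJ)/def2-SVP; taken as it is, the barrier at B3LYP/def2-SVP misses that at B3LYP-D3(BJ)/def2-SVP by 0.9 kcal/mol; this step is one of the 167 steps counted.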